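How do I think through this step, `COC(=O)c1ccc([CH2:1][C:7](=[O:6])[N-:3][Cl:8])cc1>>COC(=O)c1ccc([CH2:1][N:3]=[C:7]=[O:6])cc1.[Cl-:8]`?

Start with what sits on the reacting atoms. N3 carries the formal negative charge and also bears the chlorine, Cl8. Its other neighbour is C7, the carbonyl carbon, which holds O6 by a double bond. C7 is joined in turn to C1, a methylene carbon attached to the benzene ring, and that ring has the methyl ester group in the para position.

The step drawn here, read from left to right, is a Hofmann rearrangement of an N-haloamide anion to an isocyanate and a halide ion.

Now compare the two sides atom by atom. C1-N3 forms, C1-C7 breaks and N3-Cl8 breaks, which releases the chloride ion. C7-N3 rises to a double bond, and O6 stays on C7.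

That leaves some open questions. Does Cl8 leave on its own, with an intermediate on the path, or does C1 move over to N3 in the same event? The path runs in one stage.

What does the saddle point look like? It has a single imaginary frequency of 462i cm-1 and C1-N3 at 2.12 Å and C1-C7 at 1.76 Å and N3-Cl8 at 2.44 Å at the transition state. For comparison, the reactant has an N3-Cl8 distance of 1.82 Å at the reactant end of the path and a C1-C7 distance of 1.55 Å.

To put the bonds on a common scale, we need a definition: by bond order is meant the Wiberg bond order in the IAO basis, by charge the IAO charge, at B3LYP-D3(BJ)/ma-def2-SVP (with p functions on hydrogen). How far has each bond come? N3-Cl8 has covered 66% of the way to its product bond order at the transition state, C1-C7 has covered 41% of the way to its product bond order, and C1-N3 has covered 25% of the way to its product bond order. Along the path N3-Cl8 changes before C1-N3. Where does the saddle point lie between the two ends? On average the three forming and breaking bonds stand at 44% of their change in bond order at the transition state, and this is a central transition state.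

Where does the negative charge go as the chlorine departs? Look at the same atom at both points: the calculation assigns Cl8 with a charge of -0.14 e at the reactant end of the path and Cl8 with a charge of -0.71 e at the transition state. For the nitrogen, the pair is N3 with a charge of -0.54 e at the reactant end of the path and N3 with a charge of -0.34 e at the transition state.

Now for the energy. Unless something else is named, an energy here is an electronic energy at ωB97M-V/def2-TZVP on geometries from B3LYP-D3(BJ)/ma-def2-SVP (with p functions on hydrogen) in a conductor-like polarizable continuum model of water, and a barrier is counted from the reactant at its lowest located minimum; the geometries were optimised in that medium too. How high is the climb? The calculation finds a 22.1 kcal/mol barrier in electronic energy above the reactant at its lowest located minimum at ωB97M-V/def2-TZVP//B3LYP-D3(BJ)/ma-def2-SVP (with p functions on hydrogen) in a conductor-like polarizable continuum model of water.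

And where does the step end? The computed step closes with a reaction energy in electronic energy between the separate, relaxed molecules of the two sides at ωB97M-V/def2-TZVP//B3LYP-D3(BJ)/ma-def2-SVP (with p functions on hydrogen) in a conductor-like polarizable continuum model of water that comes to -32.0 kcal/mol.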